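Three bonds are at stake in `CC(C)(c1cccc(Cl)c1)[C:2]#[CH:3].C[S:9][OH:5]>>CC(C)(c1cccc(Cl)c1)[C:2](=[CH2:3])[S@@:9](C)=[O:5]`: C3-H5 and C2-S9 form, and O5-H5 breaks. H5 passes from O5 to C3, and S9 attaches to C2. The isopropyl member starts from `C#CC(C)(C)C(C)C` and the same `CSO`, and the same three bonds are at stake.

What differs between the two reactions? One group. The carbon bonded to C2 carries two methyl groups in both members, and its third substituent is a 3-chlorophenyl group in one and an isopropyl group in the other. That carbon neither gains nor loses a bond. It stands next to the reacting atom C2, and the changed group hangs on it, one step beyond. Does a group placed there reach the barrier at all? And does it touch any of the three bonds at the transition state?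

How high is the barrier in each member? The level is ωB97M-V/def2-TZVP//B3LYP-D3(BJ)/def2-SVP in the gas phase and the energies are given in electronic energy, unless something else is named; a barrier is counted from the separated molecules. Going from the 3-chlorophenyl member to the isopropyl member raises the barrier in electronic energy above the separated molecules at ωB97M-V/def2-TZVP//B3LYP-D3(BJ)/def2-SVP in the gas phase by 4.2 kcal/mol, from 9.5 kcal/mol to 13.7 kcal/mol.

Now the two transition states. By bond order is meant the Wiberg bond order in the IAO basis, by charge the IAO charge, at B3LYP-D3(BJ)/def2-SVP. C2 is the reacting atom bonded to the carbon that carries the changed group. The inquiry opens with C2-S9: how far has it come in each member? Then, how far have C3-H5 and O5-H5 come, and what charges sit on C2, C3, S9, O5 and H5? The two members are about the same in the share of its change in bond order that C3-H5 has made, the share of its change in bond order that C2-S9 has made, the share of its change in bond order that O5-H5 has made, the charge on C3, the charge on C2, the charge on S9, the charge on O5 and the charge on H5, all at the transition state.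

How do the two bonds at H5 stand to each other inside each member? At the transition state of the 3-chlorophenyl member, O5-H5 and C3-H5 are about equally far along, and at the transition state of the isopropyl member, O5-H5 and C3-H5 are about equally far along. As for the place of the saddle point on the path, the transition state is central in both members.

What stands at the end of the step? The products are `[CH2:3]=[C:2]([S@@:9](C)=[O:5])C(C)(C)c1cccc(Cl)c1` and `[CH2:3]=[C:2]([S@@:9](C)=[O:5])C(C)(C)C(C)C`, each with S9 on C2, O5 double-bonded to S9 and C2-C3 changed from a triple to a double bond. The reaction energy in electronic energy between the separate, relaxed molecules of the two sides at ωB97M-V/def2-TZVP//B3LYP-D3(BJ)/def2-SVP in the gas phase for the 3-chlorophenyl member, -30.9 kcal/mol, is lower than that for the isopropyl member, -27.6 kcal/mol.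

And the barriers at the level of the geometries? The barrier in electronic energy above the separated molecules at B3LYP-D3(BJ)/def2-SVP in the gas phase for the 3-chlorophenyl member, 3.2 kcal/mol, is lower than that for the isopropyl member, 7.1 kcal/mol.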